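`[H]/N=[C:2](\[N:6]=[C:8](/C)O)[O:5]C`

Let us start with the bonds. C8-O5 forms and C2-O5 breaks: the methoxy oxygen O5 leaves C2 and ends up on C8. That is the whole of the traffic in atoms, and we can write it out as `[H]/N=[C:2](\[N:6]=[C:8](/C)O)[O:5]C>>C[O:5][C:8](C)(O)[N:6]=[C:2]=N`.

Look at the reactant, `[H]/N=[C:2](\[N:6]=[C:8](/C)O)[O:5]C`. C2 carries the imine nitrogen with its hydrogen, the methoxy oxygen O5, and N6. N6 is the bridge to C8, and C8 carries a methyl group and a hydroxyl group. Now the product, `C[O:5][C:8](C)(O)[N:6]=[C:2]=N`. C8 holds four single bonds as drawn, to its methyl group, its hydroxyl group, O5 and N6. C8-N6 drops to a single bond, and C2-N6 rises to a double bond. C2 is left with two nitrogens and two double bonds.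

Which atoms take part at the saddle point? O5 travels from C2 to C8, and N6 joins these two carbons, so the reacting atoms C2, N6, C8 and O5 form a ring of four atoms at the transition state.

How high is the climb through such a ring, and where does the product lie against the reactant? Before any energy goes on the board we fix our convention: what follows is electronic energy at B3LYP-D3(BJ)/def2-SVP in the gas phase wherever nothing else is named, with each barrier counted from the minimum at the reactant end of the path.

For the climb itself, our colleagues' calculation gives a 48.6 kcal/mol barrier in electronic energy above the minimum at the reactant end of the path at B3LYP-D3(BJ)/def2-SVP in the gas phase. Across the whole step we have a 14.9 kcal/mol reaction energy in electronic energy between the minima at the two ends of the path at B3LYP-D3(BJ)/def2-SVP in the gas phase.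

Now the real question for today. The saddle point and the minima on both sides were optimised once, and every further level is a single point on those geometries. What does each of them make of this barrier?

We begin by taking the dispersion term away. That leaves a 49.3 kcal/mol barrier in electronic energy above the minimum at the reactant end of the path at B3LYP/def2-SVP//B3LYP-D3(BJ)/def2-SVP in the gas phase. As for the term's part, at B3LYP-D3(BJ)/def2-SVP, in electronic energy, the D3(BJ) dispersion term moves the barrier, counted from the minimum at the reactant end of the path, by 0.7 kcal/mol, which counts as about the same. The step as a whole comes out with a 15.1 kcal/mol reaction energy in electronic energy between the minima at the two ends of the path at B3LYP/def2-SVP//B3LYP-D3(BJ)/def2-SVP in the gas phase.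

Next level on the board. Here we find a 50.0 kcal/mol barrier in electronic energy above the minimum at the reactant end of the path at M06-2X/def2-TZVP//B3LYP-D3(BJ)/def2-SVP in the gas phase. Beside the geometry's own level, set against B3LYP-D3(BJ)/def2-SVP, M06-2X/def2-TZVP//B3LYP-D3(BJ)/def2-SVP raises the barrier, counted from the minimum at the reactant end of the path, by 1.4 kcal/mol, both in electronic energy in the gas phase. For the step as a whole it gives a 13.5 kcal/mol reaction energy in electronic energy between the minima at the two ends of the path at M06-2X/def2-TZVP//B3LYP-D3(BJ)/def2-SVP in the gas phase.

One level remains. It yields a 47.8 kcal/mol barrier in electronic energy above the minimum at the reactant end of the path at ωB97M-V/def2-TZVP//B3LYP-D3(BJ)/def2-SVP in the gas phase, and for the step a 14.7 kcal/mol reaction energy in electronic energy between the minima at the two ends of the path at ωB97M-V/def2-TZVP//B3LYP-D3(BJ)/def2-SVP in the gas phase. And the shift: set against B3LYP-D3(BJ)/def2-SVP, ωB97M-V/def2-TZVP//B3LYP-D3(BJ)/def2-SVP moves the barrier, counted from the minimum at the reactant end of the path, by 0.8 kcal/mol, which counts as about the same, both in electronic energy in the gas phase.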